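How do the azide and the alkyne line up when they join, and what barrier does each arrangement have?

Start with the two drawings. In `N#CC[N:1]=[N+:9]=[N-:6]` a chain of three nitrogens runs N1, N9, N6. N1 carries the cyanomethyl group, N9 in the middle has the formal positive charge, and N6 stands at the free end with the formal negative charge. In `CC(=O)OCC[C:7]#[CH:3]` the triple bond joins C7 to C3. C7 carries a two-carbon chain that ends in the ester group, and C3 carries a hydrogen.

Each end of the azide must bond to one end of the alkyne, and there are two ways to pair them. One way is `N#CC[N:1]=[N+:9]=[N-:6].CC(=O)OCC[C:7]#[CH:3]>>CC(=O)OCC[c:7]1[n:6][n:9][n:1](CC#N)[cH:3]1`: N1-C3 forms and N6-C7 forms, giving `CC(=O)OCCc1cn(CC#N)nn1`. Its name here is the substituted carbon at terminal nitrogen path. The other way is `N#CC[N:1]=[N+:9]=[N-:6].CC(=O)OCC[C:7]#[CH:3]>>CC(=O)OCC[c:7]1[n:1](CC#N)[n:9][n:6][cH:3]1`: N1-C7 forms and N6-C3 forms, giving `CC(=O)OCCc1cnnn1CC#N`. Its name is the substituted carbon at substituted nitrogen path, and in this product the cyanomethyl group and the chain stand on neighbouring ring atoms. Each product holds a five-membered ring of two carbons and three nitrogens.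

What would one expect from these drawings? The forecaster reasoned that the cyano group would draw electron density out of the azide and, mistakenly, that this would leave N1 as the electrophilic end, which in an azide is the terminal nitrogen, here N6. It likewise mistook N6 for the nucleophilic end, which is the substituted nitrogen, N1. It thought that the alkyl chain would be a weak donor and would put the larger lobe of the filled alkyne orbital on C3. The forecaster expected that N1 would pair with C3 and N6 with C7. It thought that the two groups would get in each other's way on neighbouring ring atoms in the rival path. The forecaster judged that both effects would be slight, with the two barriers close and the substituted carbon at terminal nitrogen path below the other.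

What follows is electronic energy at ωB97M-V/def2-TZVP on geometries from B3LYP-D3(BJ)/def2-SVP in the gas phase, with each barrier counted from the separated molecules, wherever nothing else is named. The blind forecast that the substituted carbon at terminal nitrogen path would have the lower barrier does not hold: the barrier in electronic energy above the separated molecules at ωB97M-V/def2-TZVP//B3LYP-D3(BJ)/def2-SVP in the gas phase on the substituted carbon at terminal nitrogen path, 17.1 kcal/mol, is higher than that on the substituted carbon at substituted nitrogen path, 15.3 kcal/mol. On the size of the gap, the blind forecast of 1.3 kcal/mol for the gap by which the substituted carbon at terminal nitrogen path would lie below the other, both barriers taken in electronic energy above the separated molecules at ωB97M-V/def2-TZVP//B3LYP-D3(BJ)/def2-SVP in the gas phase, came out 3.1 kcal/mol too large.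

Stated directly, the barrier in electronic energy above the separated molecules at ωB97M-V/def2-TZVP//B3LYP-D3(BJ)/def2-SVP in the gas phase of the substituted carbon at terminal nitrogen path lies 1.8 kcal/mol above that of the substituted carbon at substituted nitrogen path. Of the two, the substituted carbon at substituted nitrogen path is favoured over the substituted carbon at terminal nitrogen path, of the paths computed. The products come next: the reaction energy in electronic energy between the separate, relaxed molecules of the two sides at ωB97M-V/def2-TZVP//B3LYP-D3(BJ)/def2-SVP in the gas phase on the substituted carbon at terminal nitrogen path, -74.8 kcal/mol, is higher than that on the substituted carbon at substituted nitrogen path, -76.2 kcal/mol.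

Now to the transition states themselves. Bond orders are Wiberg bond orders in the IAO basis and charges are IAO charges, at B3LYP-D3(BJ)/def2-SVP. The transition state is early in both paths. Across the two paths, the two paths are about the same in the mean share of their change in bond order that the two forming bonds have made and the charge on N6, all at the transition state.

The paths part over the balance between their forming bonds: the synchronicity at the transition state of the substituted carbon at substituted nitrogen path, 0.88, is smaller than that at the transition state of the substituted carbon at terminal nitrogen path, 0.97. N1-C3 and N6-C7 are about equally far along at the transition state of the substituted carbon at terminal nitrogen path.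

Next, look at the charges on the reacting atoms. The calculation shows -0.21 e on N1 at the transition state of the substituted carbon at terminal nitrogen path, -0.19 e on C3 and -0.04 e on C7. The rival set is -0.23 e on N1 at the transition state of the substituted carbon at substituted nitrogen path, 0.01 e on C7 and -0.22 e on C3.

For a second reading of the two barriers, the barrier in electronic energy above the separated molecules at B3LYP-D3(BJ)/def2-SVP in the gas phase on the substituted carbon at substituted nitrogen path, 7.9 kcal/mol, is lower than that on the substituted carbon at terminal nitrogen path, 10.3 kcal/mol.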